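Two molecules start every path here: `Br[c:9]1o[cH:6][cH:3][cH:5]1` and `COC(=O)OC[CH:2]=[O:4]`. The furan ring carries bromine on C9, and its oxygen links C9 to C6. The partner holds a carbon-oxygen double bond between C2 and O4, with C2 also bearing the side chain that ends in the methyl carbonate group. Four paths lead away from these same structures, and on each of them two bonds form, one from C2 and one from O4, to the ring carbons C6 and C9.

The fork is the pairing of those ends. On the meta paths C6-C2 forms and C9-O4 forms, as drawn in `Br[c:9]1o[cH:6][cH:3][cH:5]1.COC(=O)OC[CH:2]=[O:4]>>COC(=O)OC[C@H:2]1[C@H:6]2O[C@:9](Br)([CH:5]=[CH:3]2)[O:4]1`. On the ortho paths C9-C2 forms and C6-O4 forms, as drawn in `Br[c:9]1o[cH:6][cH:3][cH:5]1.COC(=O)OC[CH:2]=[O:4]>>COC(=O)OC[C@@H:2]1[C@:9]2(Br)O[C@@H:6]([CH:3]=[CH:5]2)[O:4]1`. A meta product puts two oxygen atoms on C9, the carbon that bears bromine, as `COC(=O)OC[C@@H:2]1[O:4][C@@:9]2(Br)[CH:5]=[CH:3][C@@H:6]1O2` shows; an ortho product puts them on C6, as `COC(=O)OC[C@H:2]1[O:4][C@@H:6]2[CH:3]=[CH:5][C@@:9]1(Br)O2` shows. Each pairing then goes by two names, exo and endo, whose products differ in the configuration drawn at C2: `COC(=O)OC[C@H]1O[C@@]2(Br)C=C[C@@H]1O2` is the endo partner of the meta product above, and `COC(=O)OC[C@@H]1O[C@@H]2C=C[C@@]1(Br)O2` that of the ortho one.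

Other bonds change on every path as well. C3-C5 rises to a double bond. C6-C3 drops to a single bond, C5-C9 drops to a single bond, and C2-O4 drops to a single bond. At the transition state the reacting atoms form a ring of six atoms. What do the new bonds look like at that point on each path? How high is each barrier? Does the pairing or the name mark any path out from the others?

Start with the meta pairing. The optimised structures show 1.84 Å for C6-C2 and 2.05 Å for C9-O4 at the transition state of the exo meta path, and 1.85 Å for C6-C2 and 2.06 Å for C9-O4 at the transition state of the endo meta path. In the ortho pairing the new bonds stand at 1.95 Å for C9-C2 and 1.97 Å for C6-O4 at the transition state of the exo ortho path, and at 1.91 Å for C9-C2 and 1.99 Å for C6-O4 at the transition state of the endo ortho path.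

Lengths alone leave the progress of these bonds open. The bond orders are of Wiberg's kind, in the IAO basis, at B3LYP-D3(BJ)/def2-SVP. In the meta pairing, the two forming bonds have made 50% of their change in bond order on average at the transition state of the exo meta path, and the two forming bonds have made 50% of their change in bond order on average at the transition state of the endo meta path. In the ortho pairing, the two forming bonds have made 50% of their change in bond order on average at the transition state of the exo ortho path, and the two forming bonds have made 50% of their change in bond order on average at the transition state of the endo ortho path. Placed on the whole path, the transition state is central in all four paths.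

Now the heights of these four saddle points. The setting, unless another is named: electronic energy, ωB97M-V/def2-TZVP//B3LYP-D3(BJ)/def2-SVP, the gas phase, with a barrier measured from the separated molecules. The calculation finds a barrier of 21.9 kcal/mol in electronic energy above the separated molecules at ωB97M-V/def2-TZVP//B3LYP-D3(BJ)/def2-SVP in the gas phase on the exo meta path. Beside it stands a barrier of 21.2 kcal/mol in electronic energy above the separated molecules at ωB97M-V/def2-TZVP//B3LYP-D3(BJ)/def2-SVP in the gas phase on the endo meta path. The ortho pairing shows a barrier of 24.4 kcal/mol in electronic energy above the separated molecules at ωB97M-V/def2-TZVP//B3LYP-D3(BJ)/def2-SVP in the gas phase on the exo ortho path. Its endo partner comes to a barrier of 20.2 kcal/mol in electronic energy above the separated molecules at ωB97M-V/def2-TZVP//B3LYP-D3(BJ)/def2-SVP in the gas phase on the endo ortho path.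

Does any one path stand clear of the rest? For the two endo paths, the barrier in electronic energy above the separated molecules at ωB97M-V/def2-TZVP//B3LYP-D3(BJ)/def2-SVP in the gas phase of the endo ortho path and that of the endo meta path lie 0.9 kcal/mol apart, which counts as about the same. The endo ortho path and the endo meta path lie too close to name a winner. Within the meta pairing, the barrier in electronic energy above the separated molecules at ωB97M-V/def2-TZVP//B3LYP-D3(BJ)/def2-SVP in the gas phase on the endo meta path, 21.2 kcal/mol, and that on the exo meta path, 21.9 kcal/mol, are about the same. Across the series, the highest barrier in electronic energy above the separated molecules at ωB97M-V/def2-TZVP//B3LYP-D3(BJ)/def2-SVP in the gas phase in the series is 24.4 kcal/mol, on the exo ortho path, and the four barriers span a range of 4.2 kcal/mol between the lowest and the highest value of the barrier in electronic energy above the separated molecules at ωB97M-V/def2-TZVP//B3LYP-D3(BJ)/def2-SVP in the gas phase in the series.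

What sets the transition states apart? One question is how evenly the two new bonds grow at the saddle point. For that, in rising order of the synchronicity at the transition state: the endo meta path, 0.71, and the exo meta path, 0.72, about the same; the endo ortho path, 0.82, and the exo ortho path, 0.84, about the same.

Which new bond has come further on the meta paths? C6-C2 is further along than C9-O4 at the transition state of the exo meta path, and C6-C2 is further along than C9-O4 at the transition state of the endo meta path.

And the products, set against the starting molecules? In rising order of the reaction energy in electronic energy between the separate, relaxed molecules of the two sides at ωB97M-V/def2-TZVP//B3LYP-D3(BJ)/def2-SVP in the gas phase: the endo ortho path, -3.7 kcal/mol, and the endo meta path, -3.1 kcal/mol, and the exo meta path, -2.8 kcal/mol, about the same; the exo ortho path, -1.7 kcal/mol.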